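What does this molecule become, and which bonds change on the way there?

Take the drawing first: `C[C:7]#[N+:10][N-:3]/[CH:6]=[C:5](/C1CC1)[CH3:9]>>C/[CH:7]=[N:10]/[N:3]=[CH:6]\[C:5](C1CC1)=[CH2:9]`. On the left, C7 carries a methyl group and is triply bonded to N10. N3 links N10 to the vinyl group at C6. The vinyl carbon C5 carries a cyclopropyl ring and the methyl group of C9, and H9 is one of the hydrogens on C9.

The step drawn here, read from left to right, is a [1,6] shift of hydrogen from a methyl group, cis to the dipole on the far carbon of the vinyl group, to the nitrile carbon of an N-vinyl nitrile imine, giving an azine. This shift is one of two rival steps of this nitrile imine, and this calculation does not show it to beat the other, ring closure to a 4H-pyrazole.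

The left side is a nitrile imine with formal charges: positive on N10, negative on N3. The right side is an azine with no formal charges. H9-C7 is the new bond, and H9-C9 is gone. C9, a methyl carbon on the left, is a methylene end on the right, and C9-C5 rises to a double bond. C5-C6 drops to a single bond, and C6-N3 rises to a double bond. N10-C7 is drawn triple on the left and double on the right. C7, bare of hydrogen on the left, bears H9 beside its methyl group on the right.

In this class one molecule becomes another; energies, geometries and harmonic frequencies alike come from B3LYP-D3(BJ)/def2-SVP, gas phase; for both reaction energies the reactant side's energy is taken off the product side's: a difference between the reactant and the product, each at its lowest located minimum; for the free energies every species is an ideal gas at 1 atm and 298.15 K; the entropy term is minus the temperature times the change of entropy, product side less reactant side, a plus sign for entropy lost. For this step the calculation gives a reaction energy of -18.8 kcal/mol in electronic energy and of -17.1 kcal/mol in free energy: its correction is +1.7 kcal/mol. +1.5 kcal/mol is the entropy term by itself: with the count of molecules unchanged, translation carries over and rotation nearly so; zero-point energy and thermal enthalpy account for the other +0.2 kcal/mol of the correction. Leaving the class aside and counting all 17,607 computed steps in which one molecule becomes another, none larger than 26 non-hydrogen atoms, the corrections have their median at +0.1 kcal/mol; -1.6 kcal/mol to +3.1 kcal/mol holds four in five; for any such step of a class not counted here the rule by the count of molecules lets the electronic reaction energy stand as the estimate; margin 3.0 kcal/mol. +1.4 kcal/mol is the median correction of 99 counted steps of this one class; four in five of them lie from +0.6 kcal/mol to +2.5 kcal/mol; this step lies inside that range. Knowing the class sharpens the estimate: add 1.4 kcal/mol to the electronic reaction energy of a further step to reach the one in free energy, margin 1.1 kcal/mol, that range's farthest reach from its median, which covers at least four in five of the counted steps; both margins are on the correction between the two kinds of energy, neither on the level's own error; this class's margin exceeds half of its median correction (1.1 kcal/mol against 1.4 kcal/mol): four in five counted steps are corrected the same way, by anything from +0.6 kcal/mol to +2.5 kcal/mol, so the class's rule gives the sign rather than the amount. On this step the rule by the count of molecules adds nothing: -18.8 kcal/mol against -17.1 kcal/mol computed, 1.7 kcal/mol apart, inside the count's margin of 3.0 kcal/mol. By the class's rule the estimate is -18.8 kcal/mol plus 1.4 kcal/mol, or -17.4 kcal/mol: a gap of 0.3 kcal/mol to the computed -17.1 kcal/mol, inside that rule's margin of 1.1 kcal/mol; on this step the class's rule is the closer of the two.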